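How far does the barrier of this step depend on the level of theory, if the structures stay as they are?

Start with the ring in which the bonds change. At the saddle point of `C[S@:5](=O)[O:8][CH2:7][C:2](c1c(F)c(F)c(F)c(F)c1F)=[CH2:4]>>C[S@@:5](=O)([CH2:4][C:2](c1c(F)c(F)c(F)c(F)c1F)=[CH2:7])=[O:8]` the reacting atoms form a ring of five atoms: S5, O8, C7, C2 and C4.

Read the left side of the drawing slowly. S5 carries a methyl group and a doubly bound oxygen, and its single bond to O8 links it to the methylene carbon C7. C7 stands on C2, which bears the pentafluorophenyl group and is double-bonded to the methylene carbon C4.

Now compare the right side. C4-S5 forms and C7-O8 breaks. C2-C7 rises to a double bond, C4-C2 drops to a single bond, and O8-S5 rises to a double bond. Sulfur ends up with the methyl group, two oxygens and a carbon, and the three-carbon chain is attached through its other end.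

The step drawn here, read from left to right, is a [2,3] rearrangement of an allyl sulfinate to an allyl sulfone.

The saddle point and the minima on both sides were optimised at B3LYP-D3(BJ)/def2-SVP. Every other level here is a single point on those geometries. That leaves three open questions. What does going to each other level do to the barrier? How high is the barrier at each level? What reaction energy comes out at each?

Barriers are counted from the reactant at its lowest located minimum; unless something else is named they are given in electronic energy, in the gas phase, at B3LYP-D3(BJ)/def2-SVP.

Take the shifts one functional after another, beginning with the pair that shares a functional and differs in basis set. Set against B3LYP-D3(BJ)/def2-SVP, M06-2X/6-311+G(d,p)//B3LYP-D3(BJ)/def2-SVP raises the barrier, counted from the reactant at its lowest located minimum, by 6.0 kcal/mol, both in electronic energy in the gas phase. For the second of the pair, set against B3LYP-D3(BJ)/def2-SVP, M06-2X/def2-TZVP//B3LYP-D3(BJ)/def2-SVP raises the barrier, counted from the reactant at its lowest located minimum, by 1.1 kcal/mol, both in electronic energy in the gas phase. Next in line, set against B3LYP-D3(BJ)/def2-SVP, PBE0-D3(BJ)/def2-SVP//B3LYP-D3(BJ)/def2-SVP moves the barrier, counted from the reactant at its lowest located minimum, by 0.8 kcal/mol, which counts as about the same, both in electronic energy in the gas phase. Then, set against B3LYP-D3(BJ)/def2-SVP, ωB97M-V/def2-TZVP//B3LYP-D3(BJ)/def2-SVP moves the barrier, counted from the reactant at its lowest located minimum, by 0.2 kcal/mol, which counts as about the same, both in electronic energy in the gas phase. The remaining level completes the round: set against B3LYP-D3(BJ)/def2-SVP, ωB97X-D/6-311+G(d,p)//B3LYP-D3(BJ)/def2-SVP raises the barrier, counted from the reactant at its lowest located minimum, by 3.8 kcal/mol, both in electronic energy in the gas phase.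

Now the barriers themselves. With the saddle point and the minima on both sides kept as optimised at B3LYP-D3(BJ)/def2-SVP, the barrier in electronic energy above the reactant at its lowest located minimum in the gas phase comes to 37.8 kcal/mol at B3LYP-D3(BJ)/def2-SVP, 43.8 kcal/mol at M06-2X/6-311+G(d,p), 38.9 kcal/mol at M06-2X/def2-TZVP, 38.6 kcal/mol at PBE0-D3(BJ)/def2-SVP, 38.0 kcal/mol at ωB97M-V/def2-TZVP and 41.6 kcal/mol at ωB97X-D/6-311+G(d,p).

The two ends of the path have an energy difference of their own, and that is the third question. The step has a reaction energy in electronic energy between the separate, relaxed molecules of the two sides at B3LYP-D3(BJ)/def2-SVP in the gas phase that comes to 2.8 kcal/mol. Beside it stands a reaction energy in electronic energy between the separate, relaxed molecules of the two sides at M06-2X/6-311+G(d,p)//B3LYP-D3(BJ)/def2-SVP in the gas phase that comes to 1.4 kcal/mol. Then comes a reaction energy in electronic energy between the separate, relaxed molecules of the two sides at M06-2X/def2-TZVP//B3LYP-D3(BJ)/def2-SVP in the gas phase that comes to -9.3 kcal/mol. Next comes a reaction energy in electronic energy between the separate, relaxed molecules of the two sides at PBE0-D3(BJ)/def2-SVP//B3LYP-D3(BJ)/def2-SVP in the gas phase that comes to -1.3 kcal/mol. The fifth entry is a reaction energy in electronic energy between the separate, relaxed molecules of the two sides at ωB97M-V/def2-TZVP//B3LYP-D3(BJ)/def2-SVP in the gas phase that comes to -11.6 kcal/mol. The sixth level gives a reaction energy in electronic energy between the separate, relaxed molecules of the two sides at ωB97X-D/6-311+G(d,p)//B3LYP-D3(BJ)/def2-SVP in the gas phase that comes to -3.0 kcal/mol.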